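The carbons of the bonds to make and to break carry their atom labels in this reaction: `FC(F)(F)[CH2:10]/[C:3](F)=[CH:9]\[CH:2]=[CH:1]/[CH:6]=[CH2:4]>>FC(F)(F)\[CH:10]=[C:3](F)/[CH:9]=[CH:2]\[CH:1]=[CH:6]/[CH3:4]`. As drawn, from left to right, this step is a [1,7]-sigmatropic hydrogen shift. One bond has to be made, H10-C4, and one has to be broken, H10-C10. The reactant is an open chain with three double bonds in a row: C3-C9, C2-C1 and C6-C4 are drawn double, and C10-C3, C9-C2 and C1-C6 are drawn single. C10 and C4 are the two ends of a run of seven carbons, which reads C10, C3, C9, C2, C1, C6, C4. C10 is a methylene carbon. It carries H10, another hydrogen and the trifluoromethyl group, and it is bonded to C3. C3 carries a fluorine atom and no hydrogen. C4 is a plain methylene end, with two hydrogens and its double bond to C6. C9, C2, C1 and C6 each bear one hydrogen. Across C3-C9, the carbons C10 and C2 are drawn cis, and across C2-C1, the carbons C9 and C6 are drawn cis. H10 leaves C10 and ends up on C4. In the same step, C10-C3, C9-C2 and C1-C6 rise to double bonds, and C3-C9, C2-C1 and C6-C4 drop to single bonds. New in the product is a methyl group at C4 and a row of three double bonds that begins at C10, which now bears the trifluoromethyl group and one hydrogen. Across C10-C3, the trifluoromethyl group and C9 are drawn cis, and C9-C2 and C1-C6 are both drawn cis. Counted from the reactant at its lowest located minimum; in this class one molecule passes through the saddle point; all at B3LYP-D3(BJ)/def2-SVP in the gas phase, the geometries and harmonic frequencies too. The energy that vibrations keep at absolute zero, the zero-point energy, differs between starting point and saddle point: that difference is added. A correction of -2.9 kcal/mol leads from 26.3 kcal/mol in electronic energy to 23.4 kcal/mol with zero-point energy. In the 333 reactions counted for this class the median correction is -2.6 kcal/mol, four in five from -3.0 kcal/mol to -2.2 kcal/mol. Taking 2.6 kcal/mol off the electronic barrier of each of these reactions gave the one with zero-point energy to within 0.4 kcal/mol in at least four cases in five: the margin to keep. Here: 26.3 kcal/mol less 2.6 kcal/mol leaves 23.7 kcal/mol, against 23.4 kcal/mol computed: 0.3 kcal/mol apart, inside the margin. B3LYP-D3(BJ)/def2-SVP puts this step's electronic barrier too low: on the same geometries ωB97M-V/def2-TZVP gives 33.8 kcal/mol.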